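`O=[N+]([O-])c1cccc([C:2]2=[C:5](Cl)[CH2:8][O:7][C:4](=O)[CH2:6]2)c1`

The reactant is a ring of six atoms with an ester group built into it. In the labelled drawing, C4 is the carbonyl carbon of that ester, bonded to the ring oxygen O7 and to the methylene carbon C6. O7 is also bonded to a second methylene carbon, C8. C8 sits on C5, which bears the chlorine, and C5 is double-bonded to C2, which bears the nitrophenyl group. C2 is bonded to C6, and that completes the ring. The step as drawn is `O=[N+]([O-])c1cccc([C:2]2=[C:5](Cl)[CH2:8][O:7][C:4](=O)[CH2:6]2)c1>>O=[C:4]=[O:7].O=[N+]([O-])c1cccc([C:2](=[CH2:6])[C:5](Cl)=[CH2:8])c1`. As drawn, from left to right, this step is a retro-hetero-Diels-Alder loss of carbon dioxide from a 3,6-dihydro-2-pyranone to a diene. Two bonds break, C6-C4 and C8-O7. C6-C2 and C5-C8 each rise to a double bond, O7-C4 rises to a double bond, and C2-C5 drops to a single bond.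

How high is the climb to the saddle point of this step, and what number does it take in each kind of energy and at each level? Energies are given in electronic energy at ωB97M-V/def2-TZVP//B3LYP-D3(BJ)/def2-SVP in the gas phase, unless something else is named, and a barrier is counted from the reactant at its lowest located minimum. The calculation places the saddle point at a 45.7 kcal/mol barrier in electronic energy above the reactant at its lowest located minimum at ωB97M-V/def2-TZVP//B3LYP-D3(BJ)/def2-SVP in the gas phase. The first correction brings a 43.2 kcal/mol barrier in electronic energy with zero-point energy above the reactant at its lowest located minimum at ωB97M-V/def2-TZVP//B3LYP-D3(BJ)/def2-SVP in the gas phase. The enthalpy of activation is the difference in enthalpy between the saddle point and the reactant at its lowest located minimum. This kind of energy gives a 43.2 kcal/mol barrier in enthalpy above the reactant at its lowest located minimum at ωB97M-V/def2-TZVP//B3LYP-D3(BJ)/def2-SVP in the gas phase. Next comes a 43.7 kcal/mol barrier in free energy (harmonic, 1 atm) above the reactant at its lowest located minimum at ωB97M-V/def2-TZVP//B3LYP-D3(BJ)/def2-SVP in the gas phase. The treatment of the low modes brings a 43.5 kcal/mol barrier in free energy (low modes after Grimme, 1 atm) above the reactant at its lowest located minimum at ωB97M-V/def2-TZVP//B3LYP-D3(BJ)/def2-SVP in the gas phase. A change of standard state gives a 43.7 kcal/mol barrier in free energy (harmonic, 1 M) above the reactant at its lowest located minimum at ωB97M-V/def2-TZVP//B3LYP-D3(BJ)/def2-SVP in the gas phase and a 43.5 kcal/mol barrier in free energy (low modes after Grimme, 1 M) above the reactant at its lowest located minimum at ωB97M-V/def2-TZVP//B3LYP-D3(BJ)/def2-SVP in the gas phase. The level of the geometry carries shifts of its own. Going from electronic energy to enthalpy at B3LYP-D3(BJ)/def2-SVP in the gas phase lowers the barrier, counted from the reactant at its lowest located minimum, by 2.5 kcal/mol. Going from electronic energy to free energy (harmonic, 1 atm) at B3LYP-D3(BJ)/def2-SVP in the gas phase lowers the barrier, counted from the reactant at its lowest located minimum, by 2.0 kcal/mol.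

How does the barrier depend on the method when the geometries stay fixed? In the calculation, on the geometries optimised at B3LYP-D3(BJ)/def2-SVP, the saddle point's and those of the minima on both sides, the barrier in electronic energy above the reactant at its lowest located minimum in the gas phase comes to 39.9 kcal/mol at B3LYP-D3(BJ)/def2-SVP, 37.1 kcal/mol at B3LYP-D3(BJ)/def2-TZVP, 46.5 kcal/mol at M06-2X/6-311+G(d,p), 43.1 kcal/mol at PBE0-D3(BJ)/def2-TZVP and 45.7 kcal/mol at ωB97M-V/def2-TZVP. Going from B3LYP-D3(BJ)/def2-SVP to B3LYP-D3(BJ)/def2-TZVP//B3LYP-D3(BJ)/def2-SVP, in electronic energy in the gas phase, lowers the barrier, counted from the reactant at its lowest located minimum, by 2.8 kcal/mol. Going from B3LYP-D3(BJ)/def2-SVP to PBE0-D3(BJ)/def2-TZVP//B3LYP-D3(BJ)/def2-SVP, in electronic energy in the gas phase, raises the barrier, counted from the reactant at its lowest located minimum, by 3.2 kcal/mol. Going from B3LYP-D3(BJ)/def2-SVP to M06-2X/6-311+G(d,p)//B3LYP-D3(BJ)/def2-SVP, in electronic energy in the gas phase, raises the barrier, counted from the reactant at its lowest located minimum, by 6.6 kcal/mol.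

The path ends with a reaction energy in electronic energy between the minima at the two ends of the path at B3LYP-D3(BJ)/def2-SVP in the gas phase that comes to -2.5 kcal/mol. The step also has a reaction energy in electronic energy between the minima at the two ends of the path at ωB97M-V/def2-TZVP//B3LYP-D3(BJ)/def2-SVP in the gas phase that comes to -2.2 kcal/mol.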